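I start with what is drawn. The reactant is `CO[C:8]([O:6][C@H:9](C(C)=O)[CH:1]=[CH2:4])=[CH2:3]`. C8 carries a methoxy group, the ring-to-be oxygen O6 and the methylene end C3. C9 carries an acetyl group, O6 and the vinyl group made of C1 and C4. The product is `CO[C:8](=[O:6])[CH2:3][CH2:4]/[CH:1]=[CH:9]\C(C)=O`.

I go through the bonds. C3-C4 forms. O6-C9 breaks. C8-O6 rises to a double bond and C9-C1 rises to a double bond. C3-C8 drops to a single bond and C1-C4 drops to a single bond. At the transition state the reacting atoms form a ring of six atoms, in a boat shape, with the acetyl carbonyl s-cis to the forming C9-C1 double bond.

How high would one put the climb from the structures alone? The forecaster reasoned that the methoxy group on C8 would push electron density toward C3 and would loosen the carbon-oxygen bond that breaks. It thought the acetyl group on C9 should complement that and should ease the reorganisation further. The forecaster argued that a boat should cost something over a chair, and that the s-cis arrangement would add to it. Its barrier was therefore expected to lie somewhat above that of a chair.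

And the reaction energy? The forecaster reasoned that a weak single bond to oxygen and the double bond at C8 would be traded for a carbon-carbon single bond and an ester carbonyl. It expected the new double bond to be conjugated with the ketone. It thought the Z geometry of the enone would take a bit back.

Now I need an energy, and I fix the convention: unless something else is named, an energy here is an electronic energy at ωB97M-V/def2-TZVP on geometries from B3LYP-D3(BJ)/def2-SVP in the gas phase, and a barrier is counted from the reactant at its lowest located minimum. For the climb I get a 27.9 kcal/mol barrier in electronic energy above the reactant at its lowest located minimum at ωB97M-V/def2-TZVP//B3LYP-D3(BJ)/def2-SVP in the gas phase. On the barrier, the blind forecast of 27.0 kcal/mol for the barrier in electronic energy above the reactant at its lowest located minimum at ωB97M-V/def2-TZVP//B3LYP-D3(BJ)/def2-SVP in the gas phase came out 0.9 kcal/mol too low, which counts as a hit. The blind forecast of -28.0 kcal/mol for the reaction energy in electronic energy between the separate, relaxed molecules of the two sides at ωB97M-V/def2-TZVP//B3LYP-D3(BJ)/def2-SVP in the gas phase came out 9.7 kcal/mol too high.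

Next, the starting point of the count. The same saddle point shows a 22.1 kcal/mol barrier in electronic energy above the minimum at the reactant end of the path at ωB97M-V/def2-TZVP//B3LYP-D3(BJ)/def2-SVP in the gas phase.

Then the level of theory. Side by side, on the geometries optimised at B3LYP-D3(BJ)/def2-SVP, the saddle point's and those of the minima on both sides, the barrier in electronic energy above the reactant at its lowest located minimum in the gas phase comes to 20.9 kcal/mol at B3LYP-D3(BJ)/def2-SVP, 28.3 kcal/mol at M06-2X/6-31G(d), 26.5 kcal/mol at ωB97X-D/6-311+G(d,p), 27.4 kcal/mol at ωB97X-D/def2-TZVP and 27.9 kcal/mol at ωB97M-V/def2-TZVP. Against the geometry's own level, going from B3LYP-D3(BJ)/def2-SVP to M06-2X/6-31G(d)//B3LYP-D3(BJ)/def2-SVP, in electronic energy in the gas phase, raises the barrier, counted from the reactant at its lowest located minimum, by 7.3 kcal/mol. Likewise, going from B3LYP-D3(BJ)/def2-SVP to ωB97X-D/def2-TZVP//B3LYP-D3(BJ)/def2-SVP, in electronic energy in the gas phase, raises the barrier, counted from the reactant at its lowest located minimum, by 6.4 kcal/mol.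

The medium comes at the end. For acetonitrile, going from the gas phase to the SMD (solvation model based on density) continuum model of acetonitrile at B3LYP-D3(BJ)/def2-SVP, in electronic energy, moves the barrier, counted from the reactant at its lowest located minimum, by 0.3 kcal/mol, which counts as about the same. For toluene, going from the gas phase to the SMD (solvation model based on density) continuum model of toluene at B3LYP-D3(BJ)/def2-SVP, in electronic energy, moves the barrier, counted from the reactant at its lowest located minimum, by 0.2 kcal/mol, which counts as about the same.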